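The one bond to be broken in `CC(=O)[C@@H:3]1[CH2:8][C:7](c2ccccc2)=[N:2]1>>CC(=O)/[CH:3]=[N:2]\[C:7](c1ccccc1)=[CH2:8]` is C8-C3. No bond has to be made between atoms that stand apart in the reactant. As drawn, from left to right, this step is a four-electron ring opening of a 1-azetine. The reactant is a four-membered ring whose atoms run in the sequence N2, C3, C8, C7 and back to N2. The ring holds one double bond, the imine unit shared by C7 and N2. C7 carries a phenyl group as its one substituent outside the ring, and N2 carries no substituent at all. C8 is a methylene carbon, bonded to C3 and C7 and to two hydrogens. C3 is the stereocentre of the molecule: it holds one hydrogen and an acetyl group, attached through the carbonyl carbon. The acetyl group and the phenyl group thus stand on the two ring carbons that flank N2, and C8 lies between those same two carbons on the opposite side of the ring. In the step, C8-C3 breaks and the ring opens. N2-C3 rises to a double bond. C8-C7 rises to a double bond. C7-N2 drops to a single bond. No hydrogen changes place, so reactant and product are isomers. The carbonyl group and the phenyl ring hold no bond that changes. The product `[CH2:8]=[C:7](/[N:2]=[CH:3]\C(C)=O)c1ccccc1` is an open chain in which C3 has ceased to be a stereocentre and C8 stands at the end as a terminal methylene carbon. Electronic energies in the gas phase, barriers from the reactant at its lowest located minimum; both levels on geometries from B3LYP-D3(BJ)/def2-SVP. -1.3 kcal/mol: by so much this step's barrier moves from B3LYP/def2-SVP, 34.4 kcal/mol, to B3LYP-D3(BJ)/def2-SVP, 33.1 kcal/mol. Its class, 328 steps computed alike, has a median of -0.3 kcal/mol for that change, with eight of ten from -1.3 kcal/mol to +0.3 kcal/mol: this step lies at the lower edge of that span. Between B3LYP/def2-SVP and B3LYP-D3(BJ)/def2-SVP the class's median move is small, -0.3 kcal/mol: on a next step of this class computed alike it is the allowance that counts: 1.0 kcal/mol around the barrier at B3LYP/def2-SVP with the median added, as in eight of ten or more of these steps. For this step the sum is 34.1 kcal/mol and the barrier at B3LYP-D3(BJ)/def2-SVP 33.1 kcal/mol: 1.0 kcal/mol apart, within the allowance.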